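`COC[C@@H:3]1[CH:7]=[CH:4][CH2:6][O:2][S@:1]1=O>>COC/[CH:3]=[CH:7]/[CH:4]=[CH2:6].O=[S:1]=[O:2]`

`O=[S@:1]1[O:2][CH2:6][CH:4]=[CH:7][C@@H:3]1c1ccc(F)cc1>>O=[S:1]=[O:2].Fc1ccc(/[CH:3]=[CH:7]/[CH:4]=[CH2:6])cc1`

Read from left to right, both reactions drawn here are of one class: each is a retro-hetero-Diels-Alder loss of sulfur dioxide from a sultine to a diene.

Both the methoxymethyl member and the 4-fluorophenyl member start from the same six-membered ring: S1, O2, C6, C4, C7 and C3 in sequence, closed by the bond from C3 back to S1. S1 also carries an exocyclic oxygen, C6 is a methylene carbon, and C7 and C4 share the ring's carbon-carbon double bond. In both members C3-S1 breaks and C6-O2 breaks. No pair of atoms that stood apart in the ring becomes bonded. In the same step, C3-C7 rises to a double bond, C4-C6 rises to a double bond, C7-C4 drops to a single bond, and O2-S1 rises to a double bond. S1 and its two oxygens make up sulfur dioxide, and C3, C7, C4 and C6 make up the open chain of a diene with a terminal methylene at C6. The one group that is changed stands on C3, an end of the breaking C3-S1 bond. In the methoxymethyl member, C3 bears a methylene carbon that carries a methoxy group. In the 4-fluorophenyl member, C3 bears a benzene ring directly, with fluorine para to the ring carbon attached to C3. That group stays on C3 in the diene.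

Both members' barriers are counted from the reactant at its lowest located minimum; electronic energy and the level B3LYP-D3(BJ)/def2-SVP hold for every barrier here; the geometries come from the gas phase for both media; two barriers that lie 1.0 kcal/mol or less apart count as too close to call. In the gas phase, the methoxymethyl member has a barrier of 20.7 kcal/mol and the 4-fluorophenyl member one of 17.8 kcal/mol; between the two lies a gap of 2.9 kcal/mol, the 4-fluorophenyl member being the lower. The methoxymethyl member comes to a barrier of 20.6 kcal/mol in a conductor-like polarizable continuum model of acetonitrile, the 4-fluorophenyl member to one of 18.2 kcal/mol; between the two lies a gap of 2.4 kcal/mol, the 4-fluorophenyl member being the lower. Set against the gas phase, the conductor-like model of acetonitrile moves the methoxymethyl member's barrier by -0.1 kcal/mol and the 4-fluorophenyl member's by +0.4 kcal/mol; the gap between the two, counted as the 4-fluorophenyl member's barrier less the methoxymethyl member's, changes from -2.9 kcal/mol to -2.4 kcal/mol, by 0.5 kcal/mol. Taking the counted pairs of the class together, 240 pairs of 221 reactions, a gap moves by 0.3 kcal/mol in the median where a barrier moves by 0.5 kcal/mol (sizes alone), and by 0.7 kcal/mol or less in eight pairs of ten; counted over the 117 pairs whose gap is called in the gas phase: the same order in the conductor-like model of acetonitrile in 109, the other order in none, too close to call in 8; this pair is among those counted. Where a further pair of the class comes in, the gap in the conductor-like model of acetonitrile is estimated as the gap in the gas phase, plus or minus 0.7 kcal/mol in eight cases of ten; against a gap's 0.3 kcal/mol, a barrier's own median move is 0.5 kcal/mol: more, but not twice as much; the 0.7 kcal/mol comes from the spread of the gaps' moves and holds nothing of the error of the continuum model. This pair's own move of the gap, 0.5 kcal/mol, lies within the 0.7 kcal/mol of eight in ten; the pair's order holds: the 4-fluorophenyl member has the lower barrier in the gas phase and in the conductor-like model of acetonitrile.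

How often such an estimate holds was counted on some computed cases of the class; for further cases it may hold less often.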